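What barrier does the step `Cl[C:3]([CH:9]=[CH2:6])=[CH2:7].CSC1=CC(=O)[CH:8]=[CH:2]C1=O>>CSC1=CC(=O)[C@@H:8]2[CH2:7][C:3](Cl)=[CH:9][CH2:6][C@@H:2]2C1=O` have, what lengths do its forming bonds reach at the transition state, and where on the path does that transition state lie?

On seeing the two structures the forecaster reasoned that the ring with the two carbonyl groups would be a strong electron acceptor and that its double bond C2-C8 would be the activated one. As drawn, from left to right, this step is a Diels-Alder reaction. Partner A is `[CH2:6]=[CH:9][C:3](=[CH2:7])Cl`, which bears C3, C6, C7 and C9, and partner B is `CSC1=CC(=O)[CH:8]=[CH:2]C1=O`, which bears C2 and C8.

The structures can be read as follows. Partner A carries the chlorine on C3. C3 is bonded to C7, one end of the diene, and to C9, which carries the other end, C6. Partner B is a six-membered ring with a carbonyl group on each side of C2-C8. The carbonyl group beside C2 is bonded to the ring carbon that bears the methylthio group, and the carbonyl group beside C8 is bonded to a ring carbon that bears only hydrogen. Two bonds form, C6-C2 and C7-C8, and a new six-membered ring closes through C2, C6, C9, C3, C7 and C8. C2-C8, C6-C9 and C3-C7 each drop to a single bond, and C9-C3 rises to a double bond.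

The forecaster reasoned that the methylthio group would donate electrons into the carbonyl group beside C2 and weaken the pull on C2, but it picked the wrong carbonyl group, as that donation goes into the one beside C8. It concluded from its mistaken premise that the carbonyl group beside C8 would pull more strongly on C8 and make C8 the more electrophilic carbon, again picking the wrong group, as a carbonyl group activates the far carbon of the double bond and C8 is activated by the carbonyl group beside C2. On partner A the forecaster expected the lone pair of the chlorine to enrich the neighbouring end C7 more than the remote end C6. It reasoned that the richer end would reach for the poorer carbon, so C7-C8 should be the shorter new bond at the transition state and C6-C2 the longer one. The forecaster judged that partner B should be a good acceptor and partner A a reasonable but somewhat electron-poor donor, and it estimated the barrier from that pairing. The forecaster pictured a central transition state between reactant and product, with the new C9-C3 double bond only partly developed.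

Now to the calculation, and first to the height of the climb. The setting, unless another is named: electronic energy, ωB97M-V/def2-TZVP//B3LYP-D3(BJ)/def2-SVP, the gas phase, with a barrier measured from the separated molecules. The calculation gives a 12.9 kcal/mol barrier above the separated molecules, in electronic energy at ωB97M-V/def2-TZVP//B3LYP-D3(BJ)/def2-SVP in the gas phase. The blind forecast of 16.0 kcal/mol for the barrier in electronic energy above the separated molecules at ωB97M-V/def2-TZVP//B3LYP-D3(BJ)/def2-SVP in the gas phase proved 3.1 kcal/mol too high. The step as a whole has a reaction energy that comes to -42.8 kcal/mol between the separate, relaxed molecules of the two sides, in electronic energy at ωB97M-V/def2-TZVP//B3LYP-D3(BJ)/def2-SVP in the gas phase.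

Next comes the geometry of the saddle point. The reacting atoms form a ring of six atoms there, and the arrangement is endo, with the rest of the ring that holds C2 and C8 pointing towards C9 and C3. The optimised structure has C7-C8 measuring 2.21 Å at the transition state. The forecast of 2.15 Å for C7-C8 proved 0.06 Å too short, which counts as a hit. For the other new bond the same structure has C6-C2 measuring 2.29 Å. The forecast of 2.35 Å for C6-C2 proved 0.06 Å too long, which counts as a hit. The path ends in the product with C7-C8 measuring 1.56 Å at the product end of the path and C6-C2 measuring 1.54 Å.

The last question is where the transition state lies on the path. Charges are IAO charges and bond orders are Wiberg bond orders in the IAO basis, at B3LYP-D3(BJ)/def2-SVP. The two new bonds appear with C7-C8 with a bond order of 0.37 at the transition state and C6-C2 with a bond order of 0.31. The old double bond of partner B appears with C2-C8 with a bond order of 1.42. In partner A the computed structure has C6-C9 with a bond order of 1.51, C3-C7 with a bond order of 1.46 and C9-C3 with a bond order of 1.35. What of the charge on the two partners? Partner A has given up 0.14 e of charge at the transition state, and partner B has taken up 0.14 e of charge at the transition state. Along the path the bonds change in one stage. How far have the new bonds come? C7-C8 stands at 37% of its change in bond order at the transition state, and C6-C2 stands at 31% of its change in bond order. On average the two forming bonds stand at 34% of their change in bond order. The blind forecast that the transition state would be central does not hold: the transition state is early.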